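Which bonds have to be made and broken between the labelled atoms of `CC[N+:7](=[CH2:6])[O-:1].C/[N:4]=[CH:9]/CC(F)F>>CC[N:7]1[CH2:6][N:4](C)[C@H:9](CC(F)F)[O:1]1`?

As drawn, from left to right, this step is a 1,3-dipolar cycloaddition of a nitrone to an imine.

Two bonds form: C6-N4 and O1-C9 are new on the product side. C6-N7 drops to a single bond, and N4-C9 drops to a single bond. Both atom pairs stay bonded, and the drawing shows no bond lost outright.

What does the left-hand molecule bring? It is the nitrone. N7 carries an ethyl group, a formal positive charge and a double bond to C6, and it is joined to O1, which carries a formal negative charge. C6 is a methylene end with two hydrogens.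

What does the right-hand molecule bring? It is the imine. N4 carries a methyl group and a double bond to C9. C9 carries one hydrogen and a difluoroethyl group, with both fluorines on the terminal carbon of that group.

What stands on the product side? It is one neutral molecule, holding a saturated ring of five atoms in the sequence O1, N7, C6, N4, C9. C9 is a stereocentre there, drawn in one configuration.

By reaction energy is meant the difference between the separate, relaxed molecules of the two sides; all energies are electronic energies in the gas phase; one set of geometries, optimised at B3LYP-D3(BJ)/def2-SVP, serves both levels.

At B3LYP/def2-SVP this step's reaction energy is -18.2 kcal/mol; at B3LYP-D3(BJ)/def2-SVP it is -24.8 kcal/mol: the reaction energy shifts by -6.6 kcal/mol.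

Over 73 counted steps of this class, the median shift is -7.5 kcal/mol and eight of ten fall between -8.5 kcal/mol and -6.2 kcal/mol; among those counted, this step lies inside that span.

Given a further step of the class, the class's rule gives its reaction energy at B3LYP-D3(BJ)/def2-SVP as the one at B3LYP/def2-SVP less 7.5 kcal/mol, give or take 1.3 kcal/mol (how far the span above reaches from its median); such a margin covers the move from one level to the other and says nothing of the error left at the second.

For this step the rule yields -18.2 kcal/mol less 7.5 kcal/mol, that is -25.7 kcal/mol; at B3LYP-D3(BJ)/def2-SVP the calculation gives -24.8 kcal/mol; 0.9 kcal/mol apart, inside the margin.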